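`[CH:9]#[N+:3][O-:5].COC(=O)[C:4](F)=[CH2:8]`

The ring in which everything happens has five atoms: C9, N3 and O5 from the small three-atom partner `[CH:9]#[N+:3][O-:5]`, and C8 and C4 from the alkene `COC(=O)[C:4](F)=[CH2:8]`. In the drawn structures C9 carries one hydrogen and is triply bonded to N3, which bears a formal positive charge; O5, at the other end, bears the negative one. In the alkene, C8 is the plain methylene end, while C4 carries both the fluorine and the methyl ester group. The product `COC(=O)[C@:4]1(F)[O:5][N:3]=[CH:9][CH2:8]1` is a five-membered ring holding one nitrogen and one oxygen.

Reading reactants against product, two bonds form. C9-C8 forms between the two carbon ends, and O5-C4 forms between the oxygen and the carbon that holds fluorine and ester. Inside the partners, C9-N3 drops to a double bond and C8-C4 drops to a single bond.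

That leaves the questions a bench chemist wants settled. How high is the barrier? Where on the way from reactants to product does the top of the hill lie? And do the two new bonds close together, or does one of them trail the other?

Two conventions are needed to follow the path. For the bonding, by bond order is meant the Wiberg bond order in the IAO basis, by charge the IAO charge. For the energies, what follows is electronic energy at B3LYP-D3(BJ)/def2-SVP in the gas phase wherever nothing else is named, with each barrier counted from the complex of the two partners.

Now walk from the reactant end. The thing to look at near the top is the pair of gaps across which the new bonds must close, carbon to carbon on one side and oxygen to carbon on the other. In the calculation, at 25% of the stretch of the path in which the bonds change the electronic energy at B3LYP-D3(BJ)/def2-SVP in the gas phase is 13.4 kcal/mol above the complex of the two partners, with C9-C8 at 2.17 Å (bond order 0.31), O5-C4 at 2.49 Å (0.15). As for the place of the saddle point itself, the transition state lies at 26% of the stretch of the path in which the bonds change. The height of the hill comes out as a 13.4 kcal/mol barrier in electronic energy above the complex of the two partners at B3LYP-D3(BJ)/def2-SVP in the gas phase. Energies taken again on the same geometries with the second method give a 17.1 kcal/mol barrier in electronic energy above the complex of the two partners at ωB97M-V/def2-TZVP//B3LYP-D3(BJ)/def2-SVP in the gas phase.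

Past the top, the same two gaps are what to keep an eye on, along with the energy relative to the starting complex. Moving on toward the product, at 74% of the stretch of the path in which the bonds change the electronic energy at B3LYP-D3(BJ)/def2-SVP in the gas phase is 16.1 kcal/mol below the complex of the two partners, with C9-C8 at 1.54 Å (bond order 0.95), O5-C4 at 1.94 Å (0.59).

What remains is the matter of sequence between the carbon-carbon and the oxygen-carbon closure. On that the computed bond orders are plain: along the path O5-C4 lags behind C9-C8.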